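In the alkene `[CH2:3]=[C:6](C)OCC`, the carbon C6 carries a methyl group and an ethoxy group, and C3 is a methylene end. In the azide `C=C[N:5]=[N+:2]=[N-:7]`, N5 carries a vinyl group and N7 is the terminal nitrogen. The reaction as drawn is `C=C[N:5]=[N+:2]=[N-:7].CCO[C:6](C)=[CH2:3]>>C=C[N:5]1[N:2]=[N:7][C@@:6](C)(OCC)[CH2:3]1`. N5-C3 forms and N7-C6 forms in the same step, while C3-C6 drops to a single bond and N5-N2 drops to a single bond. The product `C=C[N:5]1[CH2:3][C@:6](C)(OCC)[N:7]=[N:2]1` holds a ring of five atoms. The second member has `[CH2:3]=[C:6](C)OC` as its alkene, with a methoxy group on C6 in place of the ethoxy group. The varied group therefore sits directly on an atom that gains a bond, and the azide is the same in both members. From the structures one would expect the two groups to act almost alike on C6. The forecaster reasoned that the extra methylene of ethoxy would add a very slight inductive release. It reasoned that dispersion might give the ethyl group a bit of extra contact with the azide. The forecaster concluded that these small effects would partly cancel, and that the two barriers would be the same, with a very small gap that would lean toward ethoxy. The level is ωB97M-V/def2-TZVP//B3LYP-D3(BJ)/def2-SVP in the gas phase, the energies are given in electronic energy and a barrier is counted from the separated molecules, unless something else is named. On the two barriers, the blind forecast that the two barriers would come out about the same does not hold: the barrier in electronic energy above the separated molecules at ωB97M-V/def2-TZVP//B3LYP-D3(BJ)/def2-SVP in the gas phase for the ethoxy member, 25.9 kcal/mol, is lower than that for the methoxy member, 27.7 kcal/mol. The blind forecast of 0.3 kcal/mol for the gap between the two barriers in electronic energy above the separated molecules at ωB97M-V/def2-TZVP//B3LYP-D3(BJ)/def2-SVP in the gas phase came out 1.5 kcal/mol too small. In the calculation, the barrier in electronic energy above the separated molecules at ωB97M-V/def2-TZVP//B3LYP-D3(BJ)/def2-SVP in the gas phase of the ethoxy member lies 1.8 kcal/mol below that of the methoxy member. Each member now has its own transition state to inspect, and in both the reacting atoms form a ring of five atoms. Bond orders are Wiberg bond orders in the IAO basis, at B3LYP-D3(BJ)/def2-SVP. The bond that reaches the varied carbon is N7-C6. The other new bond, at the methylene end, is N5-C3. Both enter the comparison of the two members: the two members are about the same in the mean share of their change in bond order that the two forming bonds have made, the share of its change in bond order that N5-C3 has made, the share of its change in bond order that N7-C6 has made and the synchronicity, all at the transition state. As for the place on the path, the transition state is early in both members. The step ends at the two products, `C=CN1C[C@](C)(OCC)N=N1` and `C=CN1C[C@](C)(OC)N=N1`, where the reaction energy in electronic energy between the separate, relaxed molecules of the two sides at ωB97M-V/def2-TZVP//B3LYP-D3(BJ)/def2-SVP in the gas phase for the methoxy member, -30.8 kcal/mol, and that for the ethoxy member, -30.4 kcal/mol, are about the same. The optimised geometries have their own level, where the barrier in electronic energy above the separated molecules at B3LYP-D3(BJ)/def2-SVP in the gas phase for the ethoxy member, 19.0 kcal/mol, is lower than that for the methoxy member, 20.3 kcal/mol.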